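Question: for the closure of a four-membered nitrogen ring from `C/[CH:1]=[CH:3]/N` and `C[C:6](C)=[NH:2]`, state what can be foreseen from the structures alone about the barrier, the lengths of the two forming bonds and the position of the transition state, and set each item against the calculation.

The forecaster could see the drawn structures, the list of bonds that change, and the level and medium of the calculation. No computed energy, length, bond order or charge was available to it. As drawn, partner A is `C/[CH:1]=[CH:3]/N`, which bears C1 and C3, and partner B is `C[C:6](C)=[NH:2]`, which bears N2 and C6. In partner A the amino group stands on C3 and a methyl group on C1. In partner B two methyl groups stand on C6, and N2 bears one hydrogen. The product is `C[CH:1]1[CH:3](N)[NH:2][C:6]1(C)C`, a ring of four atoms in which C6 is joined to C1 and N2 to C3. Two bonds form, C6-C1 and N2-C3. The labelled reaction is `C/[CH:1]=[CH:3]/N.C[C:6](C)=[NH:2]>>C[C:6]1(C)[NH:2][CH:3](N)[CH:1]1C`.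

The forecaster reasoned that the amino group on C3 would make C1 the nucleophilic end of partner A. It thought that C6 would be the electrophilic end of partner B. The forecaster pictured an attack of C1 on C6, with positive character expected to build on C3 and negative character on N2. The forecaster argued that a closure of two pi bonds into so small a ring would be disfavoured by symmetry, so that the two new bonds should be made unevenly. From this it expected the carbon-carbon contact to have the length of a bond caught midway in its making, and it expected the nitrogen-carbon distance to remain long. For the barrier, the forecaster thought that the building of the small ring, the two methyl groups on the imine carbon and the primary amine as the only support for the developing charge would all add to the cost. It reasoned that charge separation would be penalised further in the absence of a solvent. With one bond thought to be well along and the other hardly started, the forecaster judged that the transition state as a whole should sit in the middle of the path.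

Now the calculation, beginning with the geometry. The reacting atoms C1, C3, N2 and C6 form a ring of four atoms at the saddle point, which is characterised by a single imaginary frequency of 1038i cm-1. The optimised structure has C6-C1 at 2.04 Å at the transition state. On this carbon-carbon distance, the forecast of 2.05 Å for C6-C1 is 0.01 Å longer than the calculated value and counts as a hit. The other contact of the ring appears as N2-C3 at 2.20 Å. The forecast of 2.70 Å for N2-C3 is 0.50 Å longer than the calculated value. For reference, the finished ring shows C6-C1 at 1.57 Å at the product end of the path and N2-C3 at 1.48 Å.

The energy comes next, and its convention has to be fixed: the level is ωB97M-V/def2-TZVP//B3LYP-D3(BJ)/def2-SVP in the gas phase and the energies are given in electronic energy, unless something else is named; a barrier is counted from the complex of the two partners. Counted from the free molecules, the calculation finds a 50.2 kcal/mol barrier in electronic energy above the separated molecules at B3LYP-D3(BJ)/def2-SVP in the gas phase. This figure can be set beside its parts, namely an electronic distortion energy of partner A of 20.1 kcal/mol at B3LYP-D3(BJ)/def2-SVP in the gas phase and an electronic distortion energy of partner B of 17.5 kcal/mol at B3LYP-D3(BJ)/def2-SVP in the gas phase. The remaining part is an electronic interaction energy of 12.5 kcal/mol between the two distorted partners at the transition state at B3LYP-D3(BJ)/def2-SVP in the gas phase. The ring closure itself comes with a reaction energy of -6.8 kcal/mol in electronic energy between the minima at the two ends of the path at ωB97M-V/def2-TZVP//B3LYP-D3(BJ)/def2-SVP in the gas phase. The climb from the complex amounts to a 58.4 kcal/mol barrier in electronic energy above the complex of the two partners at ωB97M-V/def2-TZVP//B3LYP-D3(BJ)/def2-SVP in the gas phase. As to its height, the blind forecast of 34.0 kcal/mol for the barrier in electronic energy above the complex of the two partners at ωB97M-V/def2-TZVP//B3LYP-D3(BJ)/def2-SVP in the gas phase lies 24.4 kcal/mol under the calculated value.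

The remaining item is how far the bonds have come at the saddle point. A definition is needed here: charges are IAO charges and bond orders are Wiberg bond orders in the IAO basis, at B3LYP-D3(BJ)/def2-SVP. For the two new bonds taken singly, C6-C1 stands at 45% of its change in bond order at the transition state, and N2-C3 stands at 26% of its change in bond order. The two pi bonds of the partners show a C3-C1 bond order of 1.14 and a C6-N2 bond order of 1.29. On average the two forming bonds stand at 35% of their change in bond order. Along the path the bonds change in one stage. Regarding the place of the saddle point on the path, the blind forecast that the transition state would be central does not hold: the transition state is early.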